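One group on one carbon: that is the whole change you have to follow today. Here is the dipole of the ethyl member, `CC/[CH:5]=[N+:8](/C)[CH2-:7]`, and here is the dipole of the acetyl member, `C/[N+:8]([CH2-:7])=[CH:5]/[C:3](C)=O`. In the second, the ethyl group on C5 has become an acetyl group, joined through its carbonyl carbon C3, and every other atom stays as it was. Both dipoles meet the same alkene, `C[C:9](C(F)(F)F)=[CH2:4]`. Write out the reaction for the ethyl member: `CC/[CH:5]=[N+:8](/C)[CH2-:7].C[C:9](C(F)(F)F)=[CH2:4]>>CC[C@H:5]1[N:8](C)[CH2:7][C@@:9](C)(C(F)(F)F)[CH2:4]1`.

What can you read off that drawing? Two bonds form, C5-C4 and C7-C9, and a ring of five atoms closes. C4-C9 drops to a single bond, and so does C5-N8. And where does the change sit? Directly on C5, an atom that gains a bond. C7, the other end of the dipole, lies across N8 and is the same in both members.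

That leaves you with three questions. What does the swap do to the barrier? What happens at the new bond on C5 itself? And does anything reach the new bond at the other end, C7-C9?

Take the barrier. The level is ωB97M-V/def2-TZVP//B3LYP-D3(BJ)/def2-SVP in the gas phase, the energies are given in electronic energy and a barrier is counted from the separated molecules, unless something else is named. In the calculation, from the acetyl member to the ethyl member the barrier in electronic energy above the separated molecules at ωB97M-V/def2-TZVP//B3LYP-D3(BJ)/def2-SVP in the gas phase goes down by 6.6 kcal/mol, from 5.2 kcal/mol to -1.4 kcal/mol.

Now put the two transition states side by side. By bond order is meant the Wiberg bond order in the IAO basis, at B3LYP-D3(BJ)/def2-SVP. Begin where the group sits. How long is C5-C4 in the optimised structures? C5-C4 at the transition state of the acetyl member, 2.42 Å, is shorter than that bond at the transition state of the ethyl member, 2.52 Å. And how far has that bond come? The share of its change in bond order that C5-C4 has made at the transition state of the acetyl member, 28%, is larger than that at the transition state of the ethyl member, 18%.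

Now walk across N8 to the other new bond. What is its length? C7-C9 at the transition state of the acetyl member, 2.32 Å, is shorter than that bond at the transition state of the ethyl member, 2.60 Å. What is its share of the change? The share of its change in bond order that C7-C9 has made at the transition state of the acetyl member, 32%, is larger than that at the transition state of the ethyl member, 16%.

Next, read each member by itself. Hold the two new bonds of the ethyl member against each other: C5-C4 at the transition state of the ethyl member, 2.52 Å, is shorter than C7-C9, 2.60 Å. As for their progress, at the transition state of the ethyl member, C5-C4 and C7-C9 are about equally far along. Do the same for the acetyl member, and you find that C5-C4 at the transition state of the acetyl member, 2.42 Å, is longer than C7-C9, 2.32 Å. Where on the path do these saddle points stand? The transition state is early in both members.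

Where does the step end? The acetyl member closes to `CC(=O)[C@H]1C[C@@](C)(C(F)(F)F)CN1C`, the ethyl member to `CC[C@@H]1C[C@](C)(C(F)(F)F)CN1C`. For the two ends of the path, the reaction energy in electronic energy between the separate, relaxed molecules of the two sides at ωB97M-V/def2-TZVP//B3LYP-D3(BJ)/def2-SVP in the gas phase for the ethyl member, -74.3 kcal/mol, is lower than that for the acetyl member, -58.8 kcal/mol.

One more question, then: does the C7-C9 distance at the transition state go along with the barrier here?

In this pair the lower barrier in electronic energy above the separated molecules at ωB97M-V/def2-TZVP//B3LYP-D3(BJ)/def2-SVP in the gas phase goes with the longer C7-C9 distance at the transition state.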